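`c1coc([S@@:7]([CH2:5][CH:1]=[CH2:4])=[O:6])n1`

Look at what sits on sulfur S7 in this drawing: the oxygen O6, an allyl chain attached through its methylene end C5, and an oxazole ring attached through the carbon that lies between the ring oxygen and the ring nitrogen: `c1coc([S@@:7]([CH2:5][CH:1]=[CH2:4])=[O:6])n1>>c1coc([S:7][O:6][CH2:4][CH:1]=[CH2:5])n1`. The step drawn here, read from left to right, is a [2,3]-sigmatropic rearrangement of an allylic sulfoxide or selenoxide (the Mislow-Evans type).

What is the molecule on the left? It is an allyl oxazolyl sulfoxide, and the drawing marks S7 as a stereocentre. Its chain runs from C5 through C1 to C4, with the double bond between C1 and C4. And the molecule on the right? It is an allyl sulfenate ester, in which S7 has two neighbours, the oxazole ring and O6, and the chain hangs on O6 through C4.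

Which bonds are new, and which are gone? C4-O6 forms, joining the oxygen to the other end of the chain, and C5-S7 breaks. S7-O6 drops to a single bond. C4-C1 also drops to a single bond, and C1-C5 rises to a double bond. What sits on the three chain carbons? C4 and C5 each bear two hydrogens, and C1 bears one.

All energies are electronic energies in the gas phase; each reaction energy is taken between the reactant and the product, each at its lowest located minimum; the geometries come from B3LYP-D3(BJ)/def2-SVP and stay the same at both levels. This step's reaction energy is -13.6 kcal/mol at B3LYP-D3(BJ)/def2-SVP and -3.2 kcal/mol at ωB97M-V/def2-TZVP, a shift of +10.4 kcal/mol. Over 139 counted steps of this class, shifts run from +2.1 kcal/mol to +10.7 kcal/mol in eight cases of ten, with a median of +8.8 kcal/mol; this step, one of those counted, lies inside that span. For a further step in this class, add 8.8 kcal/mol to the value at B3LYP-D3(BJ)/def2-SVP, and the result estimates its reaction energy at ωB97M-V/def2-TZVP, allowing 6.7 kcal/mol, as far as that span reaches from the median; the margin tells how well the one level can stand in for the other in this class, not how accurate either is. Applied to this step, the rule turns -13.6 kcal/mol into -4.8 kcal/mol (plus 8.8 kcal/mol); the calculation at ωB97M-V/def2-TZVP has -3.2 kcal/mol; the difference, 1.6 kcal/mol, is inside the margin. By experiment, the equilibrium between an allylic sulfoxide and its sulfenate usually lies on the side of the sulfoxide.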